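`CC(C)O[C:3]([CH-:10][N+:7]#[C:4]C)=[C:8](C)[CH3:2]>>CC(C)O/[C:3](=[CH:10]/[N:7]=[CH:4]/C)[C:8](C)=[CH2:2]`

`C[C:4]#[N+:7][CH-:10][C:3](Oc1ccccc1)=[C:8](C)[CH3:2]>>C/[CH:4]=[N:7]/[CH:10]=[C:3](/Oc1ccccc1)[C:8](C)=[CH2:2]`

Read from left to right, both reactions drawn here are of one class: each is a [1,6] shift of hydrogen from a methyl group, cis to the dipole on the far carbon of the vinyl group, to the nitrile carbon of a C-vinyl nitrile ylide, giving a 2-azatriene.

Both reactions share the same reacting skeleton, and each reactant is a nitrile ylide. C4 carries a methyl group and a triple bond to N7, which bears the positive formal charge; N7 is joined to C10, a CH carbon with the negative formal charge; C10 is joined to C3. C3 is doubly bonded to C8, and C8 carries two methyl groups, of which C2 is the carbon of one and H2 one of its hydrogens. In both reactions H2-C4 forms and H2-C2 breaks. C2-C8 rises to a double bond, C3-C10 rises to a double bond, and C8-C3 drops to a single bond. The one group that is changed stands on C3: the isopropoxy member has an isopropoxy group there, whose oxygen is bonded to a carbon with two methyl groups, and the phenoxy member has a phenoxy group, whose oxygen is bonded to a benzene ring. C3 takes part in neither H2-C4 nor H2-C2; it is an end of C8-C3 and of C3-C10, and it lies two bonds from C2 and three from C4. The group itself remains intact on C3 in the product. Each product is a neutral open chain, C2, C8, C3, C10, N7, C4, with double bonds between C2 and C8, C3 and C10, and N7 and C4, and with the former H2 on C4, which keeps its methyl group.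

The level and the medium stay the same throughout: B3LYP-D3(BJ)/def2-SVP, in the gas phase; both kinds of energy rest on the geometries computed at B3LYP-D3(BJ)/def2-SVP, and the harmonic frequencies are computed there too; a gap is called only where it is larger than 1.0 kcal/mol; the zero of both barriers is the reactant at its lowest located minimum; 298.15 K and 1 atm, ideal gas, are the conditions of the free energies.

The isopropoxy member comes to a barrier of 13.6 kcal/mol in electronic energy, the phenoxy member to one of 13.4 kcal/mol; at 0.2 kcal/mol apart the two are too close to call.

In free energy, the isopropoxy member has a barrier of 11.8 kcal/mol and the phenoxy member one of 13.4 kcal/mol: the isopropoxy member has the lower barrier, by 1.6 kcal/mol.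

Between electronic energy and free energy the two barriers move by -1.8 kcal/mol (the isopropoxy member) and 0.0 kcal/mol (the phenoxy member); the gap between the two, counted as the phenoxy member's barrier less the isopropoxy member's, changes from -0.2 kcal/mol to +1.6 kcal/mol, by 1.8 kcal/mol.

With 162 pairs of 148 reactions of this class counted, a barrier's move has a median size of 0.7 kcal/mol, a gap's move one of 0.4 kcal/mol, and eight of ten gaps move by no more than 0.8 kcal/mol; where the gap is called in electronic energy, in 55 pairs, the order holds in free energy in 45, turns in none and is too close to call in 10; this pair is among those counted.

Where a further pair of the class comes in, the estimate of the gap in free energy is the gap in electronic energy, to within 0.8 kcal/mol in eight cases of ten; a single barrier moves further, though by less than twice as much: 0.7 kcal/mol in the median against 0.4 kcal/mol; how true the harmonic treatment is lies outside these numbers.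

The gap of this pair moves by 1.8 kcal/mol, which lies beyond the 0.8 kcal/mol that covers eight cases of ten; and an order that cannot be called in electronic energy is called in free energy: the lower barrier is the isopropoxy member's.

How often such an estimate holds was counted on some computed cases of the class; for further cases it may hold less often.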